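`CC(C)(C)[C:3]([O:4][CH2:2][CH:6]=[CH2:1])=[CH2:8]`

Two bonds carry this step: C8-C1 forms and O4-C2 breaks. Around them the drawn structures change as well. C3-O4 rises to a double bond and C2-C6 rises to a double bond, while C8-C3 drops to a single bond and C6-C1 drops to a single bond. The starting material is `CC(C)(C)[C:3]([O:4][CH2:2][CH:6]=[CH2:1])=[CH2:8]`, an allyl ether whose oxygen sits on a carbon that also bears a tert-butyl group and a terminal methylene. The product is `CC(C)(C)[C:3](=[O:4])[CH2:8][CH2:1][CH:6]=[CH2:2]`, a ketone with the allyl unit now attached through carbon.

At the saddle point the reacting atoms C1, C6, C2, O4, C3 and C8 form a ring of six atoms, and the calculation finds it as a chair. The saddle point and the minima on both sides were optimised at B3LYP-D3(BJ)/def2-SVP; every other level named below is a single point on those structures.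

What I want to know as somebody who reads such numbers in papers is plain. How high is the barrier at the level of the geometries? What do the other levels give for it? And what does each give for the reaction energy?

A word on conventions: what follows is electronic energy at B3LYP-D3(BJ)/def2-SVP in the gas phase wherever nothing else is named, with each barrier counted from the reactant at its lowest located minimum.

Starting with the barriers, with the saddle point and the minima on both sides kept as optimised at B3LYP-D3(BJ)/def2-SVP, the barrier in electronic energy above the reactant at its lowest located minimum in the gas phase comes to 28.7 kcal/mol at B3LYP-D3(BJ)/def2-SVP, 30.9 kcal/mol at B3LYP/6-31G(d), 26.8 kcal/mol at B3LYP-D3(BJ)/6-31G(d), 34.8 kcal/mol at M06-2X/def2-TZVP and 33.8 kcal/mol at ωB97X-D/def2-TZVP.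

Next the energy of the whole step. The level of the geometries yields a reaction energy in electronic energy between the separate, relaxed molecules of the two sides at B3LYP-D3(BJ)/def2-SVP in the gas phase that comes to -20.2 kcal/mol. The second level returns a reaction energy in electronic energy between the separate, relaxed molecules of the two sides at B3LYP/6-31G(d)//B3LYP-D3(BJ)/def2-SVP in the gas phase that comes to -19.9 kcal/mol. Then comes a reaction energy in electronic energy between the separate, relaxed molecules of the two sides at B3LYP-D3(BJ)/6-31G(d)//B3LYP-D3(BJ)/def2-SVP in the gas phase that comes to -20.9 kcal/mol. The fourth level has a reaction energy in electronic energy between the separate, relaxed molecules of the two sides at M06-2X/def2-TZVP//B3LYP-D3(BJ)/def2-SVP in the gas phase that comes to -18.2 kcal/mol. The fifth has a reaction energy in electronic energy between the separate, relaxed molecules of the two sides at ωB97X-D/def2-TZVP//B3LYP-D3(BJ)/def2-SVP in the gas phase that comes to -21.6 kcal/mol.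

Now the shifts of the barrier against the level of the geometries, in the same order. In electronic energy in the gas phase, the change from B3LYP-D3(BJ)/def2-SVP to B3LYP/6-31G(d)//B3LYP-D3(BJ)/def2-SVP raises the barrier, counted from the reactant at its lowest located minimum, by 2.2 kcal/mol. In electronic energy in the gas phase, the change from B3LYP-D3(BJ)/def2-SVP to B3LYP-D3(BJ)/6-31G(d)//B3LYP-D3(BJ)/def2-SVP lowers the barrier, counted from the reactant at its lowest located minimum, by 2.0 kcal/mol. In electronic energy in the gas phase, the change from B3LYP-D3(BJ)/def2-SVP to M06-2X/def2-TZVP//B3LYP-D3(BJ)/def2-SVP raises the barrier, counted from the reactant at its lowest located minimum, by 6.0 kcal/mol. In electronic energy in the gas phase, the change from B3LYP-D3(BJ)/def2-SVP to ωB97X-D/def2-TZVP//B3LYP-D3(BJ)/def2-SVP raises the barrier, counted from the reactant at its lowest located minimum, by 5.1 kcal/mol.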